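Student: Here is the step, `C[S:7][O:5][C@@H:8](c1ccccc1Cl)[C:1]#[CH:4]>>C[S@@:7]([CH:4]=[C:1]=[CH:8]c1ccccc1Cl)=[O:5]`; what does it cost, and what does its transition state look like?

Tutor: The forecaster's first thought on seeing these structures was that the product side should be strongly favoured. The forecaster reasoned that a weak sulfur-oxygen single bond would become a strong sulfoxide bond. Let us pause there and read the drawing together, slowly, atom by atom; every later number belongs to one of these atoms. In the reactant, S7 carries the methyl group and is joined to O5. O5 is joined to C8, and C8 bears the aryl ring with its ortho chlorine as well as the alkyne C1-C4. In the product, S7 is joined to C4 and O5 is double-bonded to S7, while C4, C1 and C8 make up the allene. So C4-S7 forms and C8-O5 breaks. O5-S7 rises to a double bond, C1-C8 rises to a double bond, and the triple bond C4-C1 drops to a double bond. As drawn, from left to right, this step is a [2,3]-sigmatropic rearrangement of a propargylic sulfenate to an allenyl sulfoxide. At the transition state, S7, O5, C8, C1 and C4 form a ring of five atoms.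

Now back to the forecaster's reasoning. The forecaster concluded that such a strongly favoured step should have an early transition state. The breaking bond should then be stretched only moderately, and the forming bond should still be long. The forecaster argued that large, soft sulfur could start its approach to C4 from a long way off. C4-S7 should therefore stay much longer than a finished sulfur-carbon bond. C8-O5 should be stretched beyond its normal length. The forecaster thought that the cyclic geometry was easy to reach from the reactant, and that the overlap of the sulfur lone pair with C4 was good. The forecaster concluded that both points should keep the barrier down.

With those expectations on the table, we can go through the calculation one item at a time, and the saddle point itself is the place to begin. The transition state has a single imaginary frequency of 222i cm-1, and the path has a single stage. Look at what that motion does to the two bonds of the drawing. Of the stretching of the two forming and breaking bonds in the imaginary mode, C4-S7 makes up 50%, and of the stretching of the two forming and breaking bonds in the imaginary mode, C8-O5 makes up 50%.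

Take the forming bond now. The product has a C4-S7 distance of 1.85 Å at the product end of the path, and the transition state has a C4-S7 distance of 2.58 Å at the transition state. The forecast of 2.45 Å for C4-S7 is 0.13 Å shorter than the calculated value and counts as a hit.

Then comes the bond that breaks. The reactant has a C8-O5 distance of 1.44 Å at the reactant end of the path, and the transition state has a C8-O5 distance of 1.95 Å at the transition state. The forecast of 1.95 Å for C8-O5 is exactly the calculated value and counts as a hit.

Distances are only one way of looking at a bond, so let us also ask how much bonding remains in each one. The charges are IAO charges and the bond orders are of Wiberg's kind, in the IAO basis, at B3LYP-D3(BJ)/def2-SVP. The two bonds of the drawing carry a bond order of 0.24 for C4-S7 at the transition state and a bond order of 0.43 for C8-O5. The remaining links of the ring carry a bond order of 1.31 for C1-C8, a bond order of 1.14 for O5-S7 and a bond order of 2.53 for C4-C1. Now you can ask how much of each change has happened by this point. C4-S7 has made 30% of its change in bond order, and C8-O5 has made 54% of its change in bond order. On average the two forming and breaking bonds stand at 42% of their change in bond order.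

Where does that leave the transition state as a whole? The blind forecast that the transition state would be early does not hold: the saddle point is central. C8-O5 is further along than C4-S7 at the transition state, and the pair of them shows a synchronicity of 0.71 at the transition state.

What about the charges on the atoms of the ring? Compare each atom with itself, one atom at a time. The sulfur atom carries a charge of 0.33 e on S7 at the reactant end of the path, then a charge of 0.62 e on S7 at the transition state. Its oxygen partner carries a charge of -0.50 e on O5 at the reactant end of the path, then a charge of -0.64 e on O5 at the transition state. The carbon that lets go of oxygen has a charge of 0.07 e on C8 at the reactant end of the path, then a charge of -0.03 e on C8 at the transition state. The alkyne end has a charge of -0.22 e on C4 at the reactant end of the path, then a charge of -0.22 e on C4 at the transition state.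

That leaves the first part of your question, what the step costs, and for that we need energies. Unless something else is named, an energy here is an electronic energy at ωB97M-V/def2-TZVP on geometries from B3LYP-D3(BJ)/def2-SVP in the gas phase and a barrier is counted from the minimum at the reactant end of the path. Between reactant and product stands a reaction energy that comes to -6.8 kcal/mol between the minima at the two ends of the path, in electronic energy at ωB97M-V/def2-TZVP//B3LYP-D3(BJ)/def2-SVP in the gas phase. For the climb to the saddle point, the calculation arrives at a barrier of 22.1 kcal/mol above the minimum at the reactant end of the path, in electronic energy at ωB97M-V/def2-TZVP//B3LYP-D3(BJ)/def2-SVP in the gas phase. The blind forecast of 17.0 kcal/mol for the barrier in electronic energy above the minimum at the reactant end of the path at ωB97M-V/def2-TZVP//B3LYP-D3(BJ)/def2-SVP in the gas phase lies 5.1 kcal/mol under the calculated value.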